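Question: for the shift of the hydroxyl group in `C=C=CC(N)(N)O`, follow the reaction along its computed path and say where the transition state lies and how high the barrier is.

Answer. Begin at the reactant end, with the structure as drawn and every bond still in place. With labels the reactant is `C=[C:9]=[CH:4][C:6](N)(N)[OH:2]`. The carbon C6 carries two amino groups, the hydroxyl oxygen O2 and the carbon C4. C4 bears one hydrogen and is doubly bonded to C9, and C9 is in turn doubly bonded to a terminal methylene carbon, so C9 is the middle atom of an allene unit. The product is `C=[C:9]([OH:2])[CH:4]=[C:6](N)N`. There the hydroxyl group stands on C9, the terminal methylene group is still doubly bonded to C9, and the two amino groups are still on C6.

Setting the two drawings side by side gives the list of changes. C9-O2 forms. C6-O2 breaks. C9-C4 drops to a single bond. C6-C4 rises to a double bond. The oxygen keeps its hydrogen throughout, so the whole hydroxyl group moves across C4 from one carbon to the other. The reacting atoms O2, C6, C4 and C9 form a ring of four atoms at the transition state.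

Three things are open. How are the two carbon-oxygen distances set at chosen points of the path? Where in the stretch of bond changes does the transition state lie? How high is the barrier?

Two conventions are needed for what comes next. For the bonds, by bond order is meant the Wiberg bond order in the IAO basis, by charge the IAO charge. For the energies, unless something else is named, an energy here is an electronic energy at B3LYP-D3(BJ)/def2-SVP in the gas phase, and a barrier is counted from the minimum at the reactant end of the path.

Look now at the oxygen near the start of the stretch, and at its distance to each of the two carbons. The calculation finds that 4% into the stretch of the path in which the bonds change, the electronic energy at B3LYP-D3(BJ)/def2-SVP in the gas phase stands at 13.7 kcal/mol above the minimum at the reactant end of the path; C9-O2 is 2.33 Å long (bond order 0.03), C6-O2 is 1.54 Å long (0.82).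

The next thing to ask is how the path is built between its two ends. In the calculation, the path runs in one stage. As for the place of the saddle point, the transition state lies at 50% of the stretch of the path in which the bonds change. A second way of placing it uses the bonds themselves: judged by how far the bond changes have come, the transition state is central.

Each carbon-oxygen bond also has its own midpoint of change. For the bond to the carbon that gives up the oxygen, C6-O2 reaches half of its change at 43% of the stretch of the path in which the bonds change. For the bond to the allene carbon, C9-O2 reaches half of its change at 56% of that stretch.

Beyond the saddle point the same two distances are again what to watch, now on the product side. At the chosen point there, 73% into the stretch of the path in which the bonds change, the electronic energy at B3LYP-D3(BJ)/def2-SVP in the gas phase stands at 29.3 kcal/mol above the minimum at the reactant end of the path; C9-O2 is 1.64 Å long (bond order 0.77), C6-O2 is 2.11 Å long (0.15).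

What remains is the height of the top of the path. The computed profile has a barrier in electronic energy above the minimum at the reactant end of the path at B3LYP-D3(BJ)/def2-SVP in the gas phase that comes to 41.8 kcal/mol. On the same geometries the second method yields a barrier in electronic energy above the minimum at the reactant end of the path at ωB97M-V/def2-TZVP//B3LYP-D3(BJ)/def2-SVP in the gas phase that comes to 46.4 kcal/mol.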